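`C1CC1[N+:6](=[CH2:1])[O-:7].C[N:2]=[CH2:3]`

Five atoms make up the ring in which the bonds change: C1, N6 and O7 on one partner, N2 and C3 on the other. The step as drawn is `C1CC1[N+:6](=[CH2:1])[O-:7].C[N:2]=[CH2:3]>>C[N:2]1[CH2:1][N:6](C2CC2)[O:7][CH2:3]1`. The step drawn here, read from left to right, is a 1,3-dipolar cycloaddition of a nitrone to an imine.

On the left stands `[CH2:1]=[N+:6]([O-:7])C1CC1`. C1 is a methylene end joined by a double bond to N6, N6 carries a cyclopropyl group and a formal plus charge, and O7 is bonded to N6 and carries a formal minus charge. Its partner is `[CH2:3]=[N:2]C`, where N2 carries a methyl group and is joined by a double bond to C3, another methylene end. On the right stands `C[N:2]1[CH2:3][O:7][N:6](C2CC2)[CH2:1]1`, a five-membered ring that runs N2, C1, N6, O7, C3 and back to N2, with the methyl group on N2 and the cyclopropyl group on N6. The drawn product carries no formal charge.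

Reading across the arrow, two bonds form: C1-N2 and O7-C3. C1-N6 drops to a single bond, and so does N2-C3. The path taken here is the exo one, with the methyl group as the reference.

A chemist planning around this step wants to know how high the climb is, where its top lies on the way, and how the two new bonds share the work. Unless something else is named, an energy here is an electronic energy at B3LYP-D3(BJ)/def2-SVP in the gas phase, and a barrier is counted from the complex of the two partners. The bond orders are of Wiberg's kind, in the IAO basis.

The atoms to watch are C1 with N2 and O7 with C3. At 2% of the stretch of the path in which the bonds change the electronic energy at B3LYP-D3(BJ)/def2-SVP in the gas phase is 4.3 kcal/mol above the complex of the two partners, with C1-N2 at 2.70 Å (bond order 0.05), O7-C3 at 2.46 Å (0.08).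

Where does the transition state lie? The transition state lies at 55% of the stretch of the path in which the bonds change. Look again at C1-N2 and O7-C3: at 55% of the stretch of the path in which the bonds change the electronic energy at B3LYP-D3(BJ)/def2-SVP in the gas phase is 16.2 kcal/mol above the complex of the two partners, with C1-N2 at 2.05 Å (bond order 0.41), O7-C3 at 1.97 Å (0.44).

For the climb, the calculation gives a barrier of 16.2 kcal/mol in electronic energy above the complex of the two partners at B3LYP-D3(BJ)/def2-SVP in the gas phase. Beside it stands a barrier of 16.9 kcal/mol in electronic energy above the complex of the two partners at ωB97M-V/def2-TZVP//B3LYP-D3(BJ)/def2-SVP in the gas phase.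

How far have the bond changes come at the top of the climb? Judged by how far the bond changes have come at the transition state, 43% on average (under 40% early, over 60% late), the transition state is central; the per cent of the stretch says where it lies on the way, which is another measure.

Which of the new bonds, C1-N2 or O7-C3, has come further there? At the transition state, O7-C3 and C1-N2 are about equally far along.

And do these two change one after the other, or side by side? Along the path O7-C3 and C1-N2 change together. The path has a single stage.

The point at 55% of the stretch of the path in which the bonds change is not the path's end: its energy stands 32.4 kcal/mol above the minimum at the product end of the path. The step as a whole carries a reaction energy in electronic energy between the minima at the two ends of the path at B3LYP-D3(BJ)/def2-SVP in the gas phase that comes to -16.2 kcal/mol.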